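Student: How close can somebody come to the barrier and the saddle-point geometry of this boat-shaped allyl transfer from the drawings alone?

Let us begin with what the forecaster could see. It had the two drawn molecules, the product, the list of bonds that change, the boat shape asked about, and the method and medium. It had no energy, no length and no bond order. The whole step is `C1CO[B:9]([CH2:5][CH:6]=[CH2:1])O1.C1CC1[CH:4]=[O:7]>>C1CO[B:9]([O:7][C@@H:4](C2CC2)[CH2:1][CH:6]=[CH2:5])O1`. To fix names, partner A is `[CH2:1]=[CH:6][CH2:5][B:9]1OCCO1`, which bears C1, C5, C6 and B9, and partner B is `[O:7]=[CH:4]C1CC1`, which bears C4 and O7. In the drawings boron carries an allyl group and sits in a five-membered ring with two oxygen atoms, while the aldehyde carbon C4 carries a cyclopropyl ring. C1-C4 forms, B9-O7 forms, and C5-B9 breaks. The reacting atoms B9, O7, C4, C1, C6 and C5 make up a ring of six atoms at the saddle point.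

On the barrier, the forecaster reasoned that the boat places the boron side and the carbonyl side eclipsed, and that this should cost energy against a chair. It thought that the two ring oxygens donate into boron, so that boron should be a weaker taker of O7. The forecaster judged the cyclopropyl group to be a mild donor toward the carbonyl, which should leave C4 somewhat poorer as a target. It also expected that group to lie near the boron ring in the boat. From these points the forecaster inferred its value for the barrier.

On the geometry, the forecaster pictured boron reaching for the oxygen at the start of events. The boron-oxygen contact should then already be well on the way to a bond at the saddle point. The bond from boron to the allyl carbon was expected to be stretched only a little beyond its resting length. The carbon-carbon bond was expected to be still long. Weighing these three, the forecaster concluded that the saddle point would lie midway along the reaction.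

Now to the calculation, starting with the geometry. The optimised saddle point is a true one, with a single imaginary frequency of 346i cm-1. For the new contact to boron it has a B9-O7 distance of 1.51 Å at the transition state, on the way to a B9-O7 distance of 1.35 Å at the product end of the path. On that length, the blind forecast of 1.65 Å for B9-O7 at the transition state came out 0.14 Å too long, which counts as a hit. The bond that boron gives up starts from a C5-B9 distance of 1.58 Å at the reactant end of the path and stands at a C5-B9 distance of 1.80 Å at the transition state. The forecast of 1.75 Å for C5-B9 came out 0.05 Å too short, which counts as a hit. The carbon-carbon contact shows a C1-C4 distance of 2.21 Å.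

How far has each bond come? A word on terms: by bond order is meant the Wiberg bond order in the IAO basis, by charge the IAO charge, at B3LYP-D3(BJ)/def2-SVP. In these terms B9-O7 has made 65% of its change in bond order at the transition state, and C1-C4 has made 36% of its change in bond order. For the breaking bond, C5-B9 has made 35% of its change in bond order. Over the set, the three forming and breaking bonds have made 45% of their change in bond order on average. As to where the saddle point lies, the blind forecast that the transition state would be central holds: the saddle point is central.

What remains is the height of the climb. The convention comes in here: unless something else is named, an energy here is an electronic energy at ωB97M-V/def2-TZVP on geometries from B3LYP-D3(BJ)/def2-SVP in the gas phase, and a barrier is counted from the separated molecules. Across the methods tried, the barrier in electronic energy above the separated molecules in the gas phase, always with the saddle point and the minima on both sides as optimised at B3LYP-D3(BJ)/def2-SVP, comes to 8.9 kcal/mol at B3LYP-D3(BJ)/def2-SVP, 9.7 kcal/mol at B3LYP-D3(BJ)/6-31G(d), 14.8 kcal/mol at B3LYP-D3(BJ)/def2-TZVP, 9.4 kcal/mol at M06-2X/6-31G(d) and 15.3 kcal/mol at ωB97M-V/def2-TZVP. Against the last of these values, the blind forecast of 20.0 kcal/mol for the barrier in electronic energy above the separated molecules at ωB97M-V/def2-TZVP//B3LYP-D3(BJ)/def2-SVP in the gas phase came out 4.7 kcal/mol too high.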